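How high is the barrier for this gold step? Turn to the drawing: `[Au+:1]<-1(<-[C:2](#[C:4]1c1c([NH2:3])ncc(c1)-c1cc2O/C(C(=O)c2cc1)=C\c1ccccc1)C)<-[P:5](C(C)C)(C(C)C)C(C)C>>[Au:1]([C:4]1c2cc(cnc2[NH2+:3][C:2]=1C)-c1ccc2c(O/C(=C\c3ccccc3)C2=O)c1)<-[P:5](C(C)C)(C(C)C)C(C)C`. What sits on the metal? An arrow in the drawing marks a ligand atom that lends electrons to the metal, and arrows from neighbouring carbons stand for one side-on hold. At the start Au1 holds triisopropylphosphine. The alkyne carbons are C2 and C4: C2 carries a methyl group, and C4 is bonded to a pyridine ring. On that ring, the amino group N3 sits on the carbon next to the one bonded to C4, and the ring also carries a benzofuranone unit with a benzylidene group. By the drawing, C2-N3 forms, and Au1-C2 breaks. The step is the closure of a five-membered ring by a neighbouring heteroatom on a gold-bound alkyne. The whole is a cation with one charge, taken without a counterion. The remaining steps of the cycle were not calculated. Who supplied the figures? The origin of both energies and geometries is OrbMol v2, a neural network potential. Now keep the drawing in front of you and follow a forecast.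

The forecaster saw the structures, the type of step, the method and a remark on the start, and no number. The forecaster took the strongly donating phosphine to stay on Au1 throughout, making the cationic gold a fair activator of the alkyne and helping the metal slip from its side-on hold to a firm sigma bond at C4. That slip, it reasoned, pushed C2 away from Au1 and gave it positive character, which the methyl group helped stabilise, and C2 was the more electrophilic alkyne carbon, with the metal ending on C4 next to the aryl ring. It judged the nucleophile poor: the lone pair on N3 was delocalised into an electron-poor pyridine, whose acceptor-bearing aryl group offered no help, and attack had to twist that pair out of conjugation. The forecaster also reasoned that the nearly linear alkyne had to bend strongly before N3 reached C2, and it judged that together these points suggested a fairly high barrier. With no base present, it expected the proton to stay on nitrogen, leaving a very acidic ammonium fused to a pyridine, with no aromatic gain yet from the new ring. The new carbon-nitrogen bond and the strong gold-vinyl bond gained energy, while the lost amine conjugation and the charge on nitrogen cost it, and the forecaster let these roughly cancel, leaving the step slightly uphill. It reasoned that a nearly thermoneutral step with a high barrier implied a late saddle point, with C2-N3 well formed and Au1-C2 well stretched.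

Now turn to the calculation. OrbMol v2 approximates ωB97M-V/def2-TZVPD; a small network trained at that level on similar steps corrected its electronic energies. The electronic energies hold no zero-point energy. The zero is the first minimum, in gas-phase electronic energy. You climb to a saddle point 16.0 kcal/mol above the start. The path was traced from one initial conformer. And the forecast? The guess of 20.0 kcal/mol for the barrier came out 4.0 kcal/mol too high. Where does the step end? Counted from the start, the final form is 6.1 kcal/mol lower. That leaves a return barrier of 22.1 kcal/mol. On end minus start the forecaster said 3.0 kcal/mol, which is 9.1 kcal/mol too high.

What happens at the atoms? Follow the metal first. In the starting form Au1-C2 is 2.30 Å, at the top of the barrier 2.78 Å, in the final form 3.07 Å. The guess of 2.70 Å for Au1-C2 in the transition state came out 0.08 Å too short. Au1-C4 is 2.28 Å in the starting form, 2.11 Å at the top of the barrier and 2.07 Å in the final form. The angle Au1-C4-C2 runs from 76° through 109° at the top of the barrier to 128°. Au1-P5 is 2.31 Å in the starting form, 2.31 Å at the top of the barrier and 2.33 Å in the final form. The angle P5-Au1-C4 runs from 175° at the top of the barrier to 179° in the final form. Then take the alkyne. C4-C2 passes from 1.23 Å through 1.26 Å at the top of the barrier to 1.34 Å. Finish with the new bond. C2-N3 goes from 2.29 Å at the top of the barrier to 1.52 Å in the final form. The guess of 1.90 Å for C2-N3 at the saddle point came out 0.39 Å too short.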